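`COc1ccccc1[C:5]1=[CH:7][CH2:2][CH2:8]1>>COc1ccccc1[C:5]([CH:7]=[CH2:2])=[CH2:8]`

`N#Cc1cccc([C:5]2=[CH:7][CH2:2][CH2:8]2)c1>>N#Cc1cccc([C:5]([CH:7]=[CH2:2])=[CH2:8])c1`

One class holds both reactions shown: taken from left to right as drawn, either one is an electrocyclic ring opening of a cyclobutene.

The 2-methoxyphenyl member and the 3-cyanophenyl member share one core: on the left-hand side of each stands a cyclobutene with an aryl group on it, and on the right-hand side an open chain of four carbons with two double bonds. In the ring, C5 carries a double bond to C7, and C2 and C8 are the two methylene carbons. In the chain, the carbons run in the order C8, C5, C7, C2, with a double bond at each end. C2-C8 breaks, and that is the one bond gone. C7-C5 drops to a single bond. C5-C8 rises to a double bond, and C2-C7 rises to a double bond.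

The aryl group is the one thing changed from member to member: a 2-methoxyphenyl group in the one, a 3-cyanophenyl group in the other. On both sides of each reaction it sits on C5, directly on an atom whose bonds change. The methoxy group stands on the benzene ring carbon next to the one joined to C5. The cyano group stands two ring carbons away from that one.

Only the medium changes; the reaction energies stay electronic and at B3LYP-D3(BJ)/def2-SVP; for both members the reaction energy is taken between the reactant and the product, each at its lowest located minimum, right-hand side less left-hand side; the same structures, those optimised in the gas phase, are used in both media; which member has the lower, that is the more negative, reaction energy is said only for differences above 1.0 kcal/mol. In the gas phase the reaction energy of the 2-methoxyphenyl member is -4.5 kcal/mol and that of the 3-cyanophenyl member -5.9 kcal/mol; the two differ by 1.4 kcal/mol, with the 3-cyanophenyl member the lower. Taken in a conductor-like polarizable continuum model of acetonitrile, the reaction energy is -5.3 kcal/mol in the 2-methoxyphenyl member's case and -6.2 kcal/mol in the 3-cyanophenyl member's: a difference of 0.9 kcal/mol, too close to call. On paper, the 3-cyanophenyl member's reaction forwards and the 2-methoxyphenyl member's backwards add up to an exchange, whose energy is the 3-cyanophenyl member's reaction energy less the 2-methoxyphenyl member's. Putting the conductor-like model of acetonitrile in place of the gas phase shifts the 2-methoxyphenyl member's reaction energy by -0.8 kcal/mol and the 3-cyanophenyl member's by -0.3 kcal/mol; the difference reads -1.4 kcal/mol in the gas phase and -0.9 kcal/mol in the conductor-like model of acetonitrile and so changes by 0.5 kcal/mol. For 177 counted pairs from 120 reactions of the class, the median shift of a reaction energy is 0.6 kcal/mol in size, the median change of a difference 0.3 kcal/mol; eight in ten differences change by 0.7 kcal/mol or less; of 114 pairs with a lower member in the gas phase, that member is still the lower in the conductor-like model of acetonitrile in 107, the other one in none, and the call is too close in 7; the pairs counted for the class include this pair. Looking ahead to the next pair of this class, estimate the difference in the conductor-like model of acetonitrile by the one in the gas phase; eight times out of ten the two lie within 0.7 kcal/mol; the lower member stays the lower in 107 of 114 pairs that can be ranked; one reaction energy alone shifts by 0.6 kcal/mol in the median, at least double the 0.3 kcal/mol of a difference; the accuracy of the continuum model is not what these counts test. Held against that rule, this pair's difference changes by 0.5 kcal/mol, within the rule's 0.7 kcal/mol; the 3-cyanophenyl member lies lower in the gas phase, while in the conductor-like model of acetonitrile no lower member can be named.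

How often such an estimate holds was counted on some computed cases of the class; for further cases it may hold less often.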